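`CN=[C:1]=[N:7]C.COc1ccccc1[C:2](=[O:3])[OH:4]`

C1 is the central carbon of the carbodiimide: a nitrogen sits on each side of it, joined by a double bond, and each of those nitrogens carries a methyl group. N7 is one of them. C2 is the carboxyl carbon of the acid, bonded to the benzene ring next to the ring carbon that bears the methoxy group. On C2 sit O3, double-bonded, and O4, single-bonded, with H4 on O4. The reaction as drawn: `CN=[C:1]=[N:7]C.COc1ccccc1[C:2](=[O:3])[OH:4]>>C/N=[C:1](/[NH:7]C)[O:3][C:2](c1ccccc1OC)=[O:4]`. The step drawn here, read from left to right, is an addition of a carboxylic acid to a carbodiimide over a ring of six, giving the O-acylisourea. Reading the two sides against each other, N7-H4 and C1-O3 form and O4-H4 breaks. On the drawing C2-O4 rises to a double bond, while O3-C2 and N7-C1 each drop to a single bond. The other nitrogen keeps its double bond to C1.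

From the structures one would expect O3 to attack C1 while H4 passes from O4 to N7, with the six atoms H4, O4, C2, O3, C1 and N7 closing one cyclic arrangement. The forecaster reasoned that the attack on C1 should lead. The forecaster argued, probably mistakenly, that N7 would be basic enough to take the proton only once N7-C1 had lost its double-bond character; a carbodiimide nitrogen already has a lone pair that can accept a proton. The forecaster concluded that O4-H4 would stretch before N7-H4 properly formed. It pictured two stages on the path, heavy-atom bond formation and then a proton hop. The forecaster reasoned that the transition state would sit around the middle since the reaction should be moderately exothermic and the cyclic arrangement compact. The forecaster guessed a figure for the barrier above the complex from this concerted arrangement.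

Now the calculation: energies are given in electronic energy at B3LYP-D3(BJ)/def2-SVP in the gas phase, unless something else is named, and a barrier is counted from the complex of the two partners. Bond orders are Wiberg bond orders in the IAO basis. For H4 and O3, 25% into the stretch of the path in which the bonds change, the electronic energy at B3LYP-D3(BJ)/def2-SVP in the gas phase stands at 11.4 kcal/mol above the complex of the two partners; N7-H4 is 1.44 Å long (bond order 0.28), C1-O3 is 2.15 Å long (0.14), O4-H4 is 1.06 Å long (0.58).

Where does the transition state lie? The transition state comes at 32% of the stretch of the path in which the bonds change. The blind forecast that the transition state would be central holds: judged by how far the bond changes have come at the transition state, 46% on average (under 40% early, over 60% late), the transition state is central; the per cent of the stretch says where it lies on the way, which is another measure.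

How high does it stand? The saddle point carries a barrier in electronic energy above the complex of the two partners at ωB97M-V/def2-TZVP//B3LYP-D3(BJ)/def2-SVP in the gas phase that comes to 16.3 kcal/mol. Next to it stands a barrier in electronic energy above the complex of the two partners at B3LYP-D3(BJ)/def2-SVP in the gas phase that comes to 14.4 kcal/mol. The blind forecast of 16.0 kcal/mol for the barrier in electronic energy above the complex of the two partners at B3LYP-D3(BJ)/def2-SVP in the gas phase lies 1.6 kcal/mol over the calculated value and counts as a hit.

Do the bonds change together or one after the other? Along the path O4-H4 changes before C1-O3. The blind forecast that the attack on C1 would lead does not hold. For the two bonds to H4, O4-H4 reaches half of its change at 31% of the stretch of the path in which the bonds change, and N7-H4 reaches half of its change at 31% of that stretch. The blind forecast that O4-H4 would change before N7-H4 along the path does not hold: along the path O4-H4 and N7-H4 change together. As for the shape of the path, the forecast that the path would run in two stages does not hold: the path runs in one stage.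

Now for C1-O3: 100% into the stretch of the path in which the bonds change, the electronic energy at B3LYP-D3(BJ)/def2-SVP in the gas phase stands at 2.0 kcal/mol below the complex of the two partners; N7-H4 is 1.02 Å long (bond order 0.81), C1-O3 is 1.45 Å long (0.87), O4-H4 is 1.71 Å long (0.08). The point at 100% of that stretch is not the path's end: its energy stands 6.4 kcal/mol above the minimum at the product end of the path. The calculation gives a -8.4 kcal/mol reaction energy in electronic energy between the minima at the two ends of the path at B3LYP-D3(BJ)/def2-SVP in the gas phase.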